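On seeing the structures, the forecaster thought of a cycloaddition in which a linear three-atom unit would add across one double bond of a six-membered ring. To name the players: partner A is `[O-:4][N+:2]#[C:6]Br`, which bears N2, O4 and C6, and partner B is `O=C1C=CC(=O)[C:5](Br)=[CH:1]1`, which bears C1 and C5. As drawn, two new bonds are needed. C6-C1 forms, and O4-C5 forms. With N2 between C6 and O4, a five-membered ring is closed onto the ring of partner B. C5 carries a bromine and C1 carries a hydrogen; C6 carries the other bromine.

The forecaster reasoned that the double bond of partner B, flanked by two carbonyl groups, would be hungry for electrons. It reasoned that the filled orbital of partner A would talk mainly to the empty orbital of partner B. The forecaster judged that an alkene activated in this way should give an easy climb, and that the bromine on the carbon end of partner A should make it easier still. The carbon-carbon contact was expected to be the stronger interaction, so that bond should be the shorter of the two at the saddle point. The oxygen end was mistakenly thought to be the weaker nucleophile (in a nitrile oxide such as partner A it is the more nucleophilic end), and the forecaster expected its bond to the bromine-bearing carbon to remain the longer one. The forecaster argued that an easy climb and a strong release of energy, two sigma bonds paid for by two pi bonds, should put the saddle point early, with both new bonds still long.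

Now to the optimised saddle point, where the reacting atoms form a ring of five. The carbon-carbon contact comes with C6-C1 measuring 2.15 Å at the transition state. The forecast of 2.15 Å for C6-C1 was exactly right, which counts as a hit. On the oxygen side the structure has O4-C5 measuring 2.39 Å. For this second distance, the forecast of 2.45 Å for O4-C5 was 0.06 Å too long, which counts as a hit. For scale, the finished ring shows C6-C1 measuring 1.51 Å at the product end of the path and O4-C5 measuring 1.42 Å.

How high is the climb? One convention beforehand: unless something else is named, an energy here is an electronic energy at ωB97X-D/def2-TZVP on geometries from B3LYP-D3(BJ)/def2-SVP in the gas phase, and a barrier is counted from the separated molecules. The calculation finds an 11.0 kcal/mol barrier in electronic energy above the separated molecules at ωB97X-D/def2-TZVP//B3LYP-D3(BJ)/def2-SVP in the gas phase. The blind forecast of 12.0 kcal/mol for the barrier in electronic energy above the separated molecules at ωB97X-D/def2-TZVP//B3LYP-D3(BJ)/def2-SVP in the gas phase was 1.0 kcal/mol too high, which counts as a hit. Beyond the saddle point the ring closure ends with a -41.7 kcal/mol reaction energy in electronic energy between the separate, relaxed molecules of the two sides at ωB97X-D/def2-TZVP//B3LYP-D3(BJ)/def2-SVP in the gas phase.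

What remains is where on the path the saddle point sits. A word on the yardsticks: the charges are IAO charges and the bond orders are of Wiberg's kind, in the IAO basis, at B3LYP-D3(BJ)/def2-SVP. By these, C6-C1 has made 32% of its change in bond order at the transition state, and O4-C5 has made 18% of its change in bond order. Over both bonds, the two forming bonds have made 25% of their change in bond order on average. Regarding the place of the saddle point, the blind forecast that the transition state would be early holds: the saddle point is early.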